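How close can somebody get to the barrier and the transition state of this step from the structures alone?

Let us go through it patiently, and begin with what the forecaster could see, and what not. It had the drawn structures, the bonds that change, the level and the medium, and it had no number of the calculation. The reaction it looked at is this one: `CCc1cccc([C:4]#[N+:7][S-:1])c1.CO[CH:9]=[CH2:3]>>CCc1cccc([C:4]2=[N:7][S:1][CH2:3][C@@H:9]2OC)c1`.

The step drawn here, read from left to right, is a 1,3-dipolar cycloaddition of a nitrile sulfide to an alkene.

Partner A is `CCc1cccc([C:4]#[N+:7][S-:1])c1`, which bears S1, C4 and N7, and partner B is `[CH2:3]=[CH:9]OC`, which bears C3 and C9.

Now read the drawing atom by atom. In partner A, C4 carries a benzene ring with an ethyl group and is joined by a triple bond to N7, which bears S1. The formal charges are plus on N7 and minus on S1. In partner B, C9 carries the methoxy group and is joined by a double bond to the terminal carbon C3. The product, `CCc1cccc([C:4]2=[N:7][S:1][CH2:3][C@@H:9]2OC)c1`, has a five-membered ring. Two bonds form, C4-C9 and S1-C3. In the drawing, C4-N7 drops to a double bond and C9-C3 drops to a single bond.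

From here on, keep the forecaster's reasoning apart from the results. The forecaster reasoned that the methoxy group would push electron density onto C3. It judged, mistakenly, that S1 would be the better acceptor of a nucleophile: in a nitrile sulfide the sulfur is the nucleophilic end, and the carbon, here C4, is the electrophilic one. The forecaster thought the ethylphenyl group would shield C4. It expected S1-C3 to be the more developed of the two forming bonds, with C4-C9 staying longer. It also reasoned that a carbon-sulfur bond would be long by nature, so that the two distances should lie close to each other. For the height of the barrier, the forecaster pictured partner A as a highly reactive dipole. It judged that partner B would be a matched, electron-rich companion, and it guessed a figure for the barrier from that pairing. The forecaster reasoned that trading a pi bond and a dipole for two strong new bonds would release a great deal of energy. It concluded that the transition state should therefore come early.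

Now to the calculation, one quantity at a time. Read each verdict beside its number and note its direction. One convention comes in here: barriers are counted from the separated molecules; unless something else is named they are given in electronic energy, in the gas phase, at B3LYP-D3(BJ)/def2-TZVP//B3LYP-D3(BJ)/def2-SVP.

Start with the frontier orbitals of the separate molecules. The gap from the HOMO of partner B to the LUMO of partner A at B3LYP-D3(BJ)/def2-SVP, 4.5 eV, is smaller than the gap from the HOMO of partner A to the LUMO of partner B at B3LYP-D3(BJ)/def2-SVP, 6.6 eV.

Then the energies of the path. For the whole step, the calculation gives a -35.6 kcal/mol reaction energy in electronic energy between the separate, relaxed molecules of the two sides at B3LYP-D3(BJ)/def2-TZVP//B3LYP-D3(BJ)/def2-SVP in the gas phase.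

The climb to the saddle point has been evaluated with several methods, so take them in turn. On the geometries optimised at B3LYP-D3(BJ)/def2-SVP, the saddle point's and those of the minima on both sides, the barrier in electronic energy above the separated molecules in the gas phase comes to 8.3 kcal/mol at B3LYP-D3(BJ)/def2-SVP, 8.4 kcal/mol at B3LYP-D3(BJ)/6-31G(d), 12.2 kcal/mol at ωB97X-D/def2-SVP, 15.7 kcal/mol at ωB97X-D/def2-TZVP and 11.7 kcal/mol at B3LYP-D3(BJ)/def2-TZVP. The blind forecast of 11.0 kcal/mol for the barrier in electronic energy above the separated molecules at B3LYP-D3(BJ)/def2-TZVP//B3LYP-D3(BJ)/def2-SVP in the gas phase came out 0.7 kcal/mol too low, which counts as a hit.

Next, the geometry of the saddle point, one new bond at a time. Take the carbon-carbon contact, C4-C9. The optimised structure has C4-C9 at 2.19 Å at the transition state, against C4-C9 at 1.54 Å at the product end of the path. The blind forecast of 2.42 Å for C4-C9 at the transition state came out 0.23 Å too long.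

The other new bond joins sulfur to the terminal carbon, S1-C3. Here the optimised structure has S1-C3 at 2.65 Å, against S1-C3 at 1.84 Å at the product end of the path. The blind forecast of 2.35 Å for S1-C3 at the transition state came out 0.30 Å too short.

Lengths alone leave out the electrons, so we need two more kinds of quantity, and they have a definition of their own: charges are IAO charges and bond orders are Wiberg bond orders in the IAO basis, at B3LYP-D3(BJ)/def2-SVP.

Follow the sulfur along the path first. The computed structures have S1 with a charge of -0.12 e at the reactant end of the path, and next comes S1 with a charge of 0.04 e at the transition state. The terminal carbon of partner B is the other end of that contact. There the computed structures have C3 with a charge of -0.39 e at the reactant end of the path, and next comes C3 with a charge of -0.34 e at the transition state.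

Now the bonds themselves. The bond order of C4-C9 at the transition state, 0.33, and that of S1-C3, 0.30, are about the same. For the two multiple bonds, the calculation has C4-N7 with a bond order of 2.07 at the transition state and C9-C3 with a bond order of 1.54. The balance between the two new bonds is also given as a synchronicity of 0.95 at the transition state.

The last question is where the saddle point lies along the path. The path runs in one stage. C4-C9 has covered 34% of the way to its product bond order at the transition state, and S1-C3 has covered 31% of the way to its product bond order. The two forming bonds have made 32% of their change in bond order on average. The blind forecast that the transition state would be early holds: this is an early transition state. On the same geometries the more reliable ωB97M-V/def2-TZVP gives this step a reaction energy of -46.9 kcal/mol. ωB97M-V/def2-TZVP also gives this step a barrier of 13.5 kcal/mol, though there it is not clearly the better level.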